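The bonds to be made and broken are read from the labelled reaction `C/[CH:10]=[CH:4]/[CH2:3][O:9][c:8]1cc[c:7](Br)[cH:2][cH:11]1>>C[C@H:10]([CH:4]=[CH2:3])[C@@H:11]1[C:8](=[O:9])C=C[C:7](Br)=[CH:2]1`: C11-C10 has to be made and O9-C3 has to be broken. The step drawn here, read from left to right, is a Claisen-type [3,3]-sigmatropic rearrangement of an allyl vinyl or allyl aryl ether, sulfide or amine. The reactant is an allyl aryl ether in which the oxygen O9 links the methylene carbon C3 of a butenyl chain to C8 of a six-membered benzene ring. C3 bears two hydrogens. The chain holds a trans double bond between C4, which bears one hydrogen, and C10, which bears one hydrogen and a methyl group. In the ring, C11 stands ortho to C8 and bears a hydrogen, and its neighbour C2 bears a hydrogen as well. C7, para to C8, bears the bromine. The two remaining ring carbons, each with one hydrogen, carry no labels. As O9-C3 breaks and C11-C10 forms, C3-C4 rises to a double bond and C4-C10 drops to a single bond. In the ring, C11-C8 and C11-C2 each drop to a single bond, C2-C7 rises to a double bond, and C8-O9 rises to a double bond. At the saddle point, six of the eight labelled atoms form a ring in a boat shape, and C2-C7 lies outside that ring. The product is a cyclohexadienone with its ketone at C8. C11 is now a saturated ring carbon bearing one hydrogen and the new side chain, and C10 bears a methyl group, a hydrogen and a vinyl group made up of C4 and C3. Bromine remains on C7, now an alkene carbon. On geometries from B3LYP-D3(BJ)/def2-SVP throughout: electronic energies in the gas phase, with barriers from the reactant at its lowest located minimum. This step's barrier is 35.8 kcal/mol at B3LYP-D3(BJ)/def2-SVP and 33.9 kcal/mol at B3LYP-D3(BJ)/def2-TZVP: it moves by -1.9 kcal/mol. That move has a median of -1.3 kcal/mol in its class (2,091 steps computed alike) and runs from -2.2 kcal/mol to -0.1 kcal/mol in eight of ten: this step lies inside that span. Add the class's median to a barrier at B3LYP-D3(BJ)/def2-SVP: in eight of ten or more of these steps the sum lay within 1.2 kcal/mol of the barrier at B3LYP-D3(BJ)/def2-TZVP; on a next step of the class allow for as much. For this step the sum is 34.5 kcal/mol and the barrier at B3LYP-D3(BJ)/def2-TZVP 33.9 kcal/mol: 0.6 kcal/mol apart, within the allowance. B3LYP-D3(BJ)/def2-TZVP puts this step's barrier too low: on the same geometries ωB97M-V/def2-TZVP gives 43.0 kcal/mol.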